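In `C[C@@:4]1(C(F)(F)F)[CH2:3][O:1][C:8]1=O>>C[C:4](C(F)(F)F)=[C:8]=O.[CH2:3]=[O:1]` four bonds change, all of them within one ring: C4-C3 breaks, O1-C8 breaks, C4-C8 rises to a double bond and C3-O1 rises to a double bond. The reactant is a lactone whose ring has four members, C4, C3, O1 and C8, joined in that order and closed by the bond from C8 to C4. Around the ring, the two bonds that break alternate with the two bonds that stay and gain double-bond character. The ring therefore divides into two pairs of neighbouring atoms, and each pair leaves as one molecule. One pair is C3 and O1, the methylene carbon and the ring oxygen, which end as formaldehyde, `[CH2:3]=[O:1]`. The two hydrogens stay on C3, and its remaining partner is O1. The other pair is C4 and C8, which end as the ketene `C[C:4](=[C:8]=O)C(F)(F)F`. C8 carries the carbonyl oxygen, so in the product it has a double bond to that oxygen and a double bond to C4. C4 keeps the methyl group and the trifluoromethyl group. With four different neighbours C4 is a stereocentre as drawn; in the ketene it has three neighbours, and the stereocentre is gone. Two single bonds are lost and two double bonds appear, one in each fragment. Energies are electronic, at B3LYP-D3(BJ)/def2-SVP; the barrier is counted from the minimum at the reactant end of the path; each number in a solvent rests on single points at the gas-phase geometries and is set against the gas phase; 0.5 kcal/mol or less counts as about the same. The reactant end of this path is the closed ring of `C[C@@:4]1(C(F)(F)F)[CH2:3][O:1][C:8]1=O`. For this cleavage of the ring the calculation finds a barrier of 61.5 kcal/mol in the gas phase. The step starts from a single molecule and ends with two. In acetonitrile the conductor-like model raises the barrier by 1.6 kcal/mol and SMD raises it by 2.2 kcal/mol. C4 and C8 stay bonded to each other through the step, as do C3 and O1. In toluene the conductor-like model raises the barrier by 0.9 kcal/mol and SMD raises it by 1.4 kcal/mol. The carbonyl oxygen on C8 stands outside the ring and carries no label. Of the two solvents in the conductor-like model, acetonitrile gives the higher barrier, by 0.7 kcal/mol. The trifluoromethyl group on C4 keeps its three fluorine atoms. By charge is meant the IAO charge. The labelled atoms are the ring atoms C4, C3, O1 and C8 as drawn, and at them C4-C3 breaks, O1-C8 breaks, C4-C8 rises to a double bond and C3-O1 rises to a double bond. The labelled atoms bear 0.25 e more charge, whatever its sign, at the transition state than at the reactant end of the path. Of every 100 steps computed alike whose labelled atoms bear over 0.10 e more charge, signs aside, at the transition state, acetonitrile in the conductor-like model lowers the barrier in 64, leaves it about the same in 20 and raises it in 16: this step is one of the 16 with the higher barrier; in SMD acetonitrile raises this step's barrier.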